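Read from the drawing, the reacting atoms of `C[C@]1(O)[C@@H]2C[N:4]2[CH2:2]1>>C[C@]1(O)[C@@H]2C[NH+:4]2[CH-:2]1` are a tertiary ring nitrogen, N4, and a methylene carbon, C2, bonded directly to it, with a carbon bearing hydroxyl and methyl groups next to C2. The steps classed with this one are steps that start from one molecule, taken from two public data sets and computed anew; they share one pattern of bonds with it: a hydrogen-nitrogen bond forms and a carbon-hydrogen bond breaks. Membership goes by the changing bonds and by which of them share an atom, not by what else the molecule bears; the largest member has 9 non-hydrogen atoms.

The reactant `C[C@@]1(O)[CH2:2][N:4]2C[C@H]21` is a neutral bicycle of five ring atoms. N4 bears three carbons: C2, a ring-fusion methine carbon and a further methylene carbon. Those two carbons close a three-membered ring with N4. A four-membered ring runs from N4 through C2 and the carbon with the hydroxyl and methyl groups to the ring-fusion carbon, and the two rings share the bond between N4 and that carbon. C2 carries two hydrogens, one of them H2, and N4 carries none. In the step, the C2-H2 bond breaks and the N4-H2 bond forms. H2 is the one atom that these two bonds share, and its two partners are directly bonded neighbours. In the product `C[C@@]1(O)[CH-:2][NH+:4]2C[C@H]21`, N4 now bears the former H2 and a formal positive charge, while C2 bears one hydrogen and a formal negative charge.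

The two barriers are taken from the minimum at the reactant end of the path; one level serves throughout, B3LYP-D3(BJ)/def2-SVP, for geometries and harmonic frequencies too; free energies are for an ideal gas at 1 atm, 298.15 K; in this class one molecule passes through the saddle point. The Gibbs free energy of activation is the electronic barrier plus the changes in zero-point energy and thermal enthalpy, plus the entropy term, which is minus the temperature times the change in entropy. This step's barrier goes from 82.6 kcal/mol in electronic energy to 78.3 kcal/mol in free energy: by -4.3 kcal/mol. By itself the entropy term is -0.2 kcal/mol: on one molecule's way to the saddle point, translation and nearly all rotation stay as they were. Among 197 steps of this class the correction runs from -4.4 kcal/mol to -3.0 kcal/mol in four cases of five, with -3.7 kcal/mol as its median; the step told here lies inside that range. A margin of 0.7 kcal/mol around the electronic barrier less 3.7 kcal/mol took in at least four in five of these steps: keep it for a further step. The rule's answer for this step is 78.9 kcal/mol, the calculated barrier 78.3 kcal/mol; they part by 0.6 kcal/mol: inside the margin.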